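The bonds to be made and broken, named by atom label, stand in the drawing: `CO[C@H:8]1[CH2:5][C@H:3]1O>>CO[CH2:8]/[CH:5]=[CH:3]\O`. The class of this step gathers steps that start from one molecule, drawn from two public data sets and recomputed at one level, in each of which, as here, a carbon-hydrogen bond forms, a carbon-carbon bond breaks, a carbon-hydrogen bond breaks and a carbon-carbon single bond becomes a double bond. The class takes in which changing bonds share an atom and leaves out all else in a structure; in size the members go up to 10 non-hydrogen atoms.

C8-H5 forms, C5-H5 and C8-C3 break, and C5-C3 rises to a double bond. The reactant is a cyclopropane, its ring made of C8, C5 and C3. C8 carries a methoxy group, bound through oxygen, and one hydrogen of its own. C3 carries a hydroxyl group and one hydrogen. C5 is the methylene corner of the ring, and H5 is one of its two hydrogens. The bond C8-C3 that breaks joins the two ring carbons bearing oxygen. One molecule takes part, and H5 is bonded to C5 in the reactant and to C8 in the product. At the saddle point the reacting atoms C8, H5, C5 and C3 form a ring of four atoms. The product is an open chain of three carbons and an enol: the new double bond joins C5, now bearing one hydrogen, to C3, with its hydroxyl group and hydrogen, and C8 is now a methylene carbon bearing the methoxy group and the former H5. As drawn, C8 and the hydroxyl group stand cis across the double bond.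

B3LYP-D3(BJ)/def2-SVP, gas phase, for energies, geometries and harmonic frequencies alike; in this class one molecule passes through the saddle point, and both barriers count from the minimum at the reactant end of the path. No vibration is ever at rest; what all of them keep at absolute zero is the zero-point energy, and its change enters the barrier. With zero-point energy the barrier of this step reads 69.4 kcal/mol, in electronic energy 72.3 kcal/mol: they differ by the correction, -2.9 kcal/mol. Counted over 270 of the class's steps, the correction has a median of -3.7 kcal/mol; the middle four fifths reach from -5.7 kcal/mol to -2.9 kcal/mol; the step told here lies at the upper end of that range. With 3.7 kcal/mol taken off, the electronic barrier met the barrier with zero-point energy within 2.0 kcal/mol in at least four of five counted steps; the same serves for a further step of the class. Here: 68.6 kcal/mol with the median correction, 69.4 kcal/mol by the calculation: 0.8 kcal/mol apart, inside the margin.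

How often such an estimate holds was counted on some computed cases of the class; for further cases it may hold less often.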